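Both paths start from one and the same structure, `C[C@:7]1(c2cccnc2)[CH:5]=[CH:9][C:1]1=O`. It is a four-membered ring that holds a ketone carbonyl and one carbon-carbon double bond. C7 bears a methyl group and a pyridine ring, and it is bonded to the carbonyl carbon C1. The ring carbons C5 and C9 each carry one hydrogen.

Both paths open the ring at the same place: C1-C7 breaks. In the same step C5-C7 rises to a double bond, C1-C9 rises to a double bond, and C9-C5 drops to a single bond. Read along the open chain, the product has C7 doubly bonded to C5, C5 singly bonded to C9, and C9 doubly bonded to C1, which keeps its oxygen as a ketene group.

Where, then, is the fork? The bonds are the same on both paths, and each path goes by the name of the alkene that it makes at C5-C7. The E-alkene path is `C[C@:7]1(c2cccnc2)[CH:5]=[CH:9][C:1]1=O>>C/[C:7](c1cccnc1)=[CH:5]\[CH:9]=[C:1]=O`. The Z-alkene path is `C[C@:7]1(c2cccnc2)[CH:5]=[CH:9][C:1]1=O>>C/[C:7](c1cccnc1)=[CH:5]/[CH:9]=[C:1]=O`. How high is the barrier on each, how far apart do the two lie, and where along its path does each transition state stand?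

Energies come in here. What follows is electronic energy at ωB97M-V/def2-TZVP on geometries from B3LYP-D3(BJ)/def2-SVP in the gas phase, with each barrier counted from the minimum at the reactant end of the path, wherever nothing else is named. Each path has its barrier, and the calculation sets the two side by side: the barrier in electronic energy above the minimum at the reactant end of the path at ωB97M-V/def2-TZVP//B3LYP-D3(BJ)/def2-SVP in the gas phase on the Z-alkene path, 28.5 kcal/mol, and that on the E-alkene path, 27.8 kcal/mol, are about the same.

How far apart are they? The barrier in electronic energy above the minimum at the reactant end of the path at ωB97M-V/def2-TZVP//B3LYP-D3(BJ)/def2-SVP in the gas phase of the E-alkene path and that of the Z-alkene path lie 0.7 kcal/mol apart, which counts as about the same. Does either path stand clear of the other? The E-alkene path and the Z-alkene path lie too close to name a winner.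

Next come the saddle points themselves, between ring and open chain. For what is said of them, the charges are IAO charges and the bond orders are of Wiberg's kind, in the IAO basis, at B3LYP-D3(BJ)/def2-SVP. Where does each transition state stand along its own path? The E-alkene transition state is late. On the other branch of the fork, the Z-alkene transition state is central.

Do C1 and C7, the two ends of the breaking bond, carry different charges on the two paths? The two paths are about the same in the charge on C1 and the charge on C7, all at the transition state.

What does the whole step come to, from the ring to each open chain? The reaction energy in electronic energy between the minima at the two ends of the path at ωB97M-V/def2-TZVP//B3LYP-D3(BJ)/def2-SVP in the gas phase on the Z-alkene path, -4.0 kcal/mol, and that on the E-alkene path, -3.6 kcal/mol, are about the same.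

How much do the barriers hang on the method? The E-alkene path has a 22.7 kcal/mol barrier in electronic energy above the minimum at the reactant end of the path at B3LYP-D3(BJ)/def2-SVP in the gas phase on the E-alkene path. The Z-alkene path has a 24.2 kcal/mol barrier in electronic energy above the minimum at the reactant end of the path at B3LYP-D3(BJ)/def2-SVP in the gas phase on the Z-alkene path.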